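On seeing `CC(C)(O)[CH:8]([OH:6])[C:1](O)=[O:5]>>CC(C)(O)[C:8](=[O:6])[CH:1](O)[OH:5]`, one would think at once of a double hydrogen migration, with H8 moving as a hydride from C8 to C1 and H6 moving as a proton from O6 to O5. The drawn structures give the frame for that thought. On the left, C8 carries H8 and the hydroxyl group O6-H6, and a carbon with two methyl groups and a hydroxyl group stands on C8. C1 is the carboxyl carbon, doubly bonded to O5 and bearing a further hydroxyl group. On the right, C8 is a carbonyl carbon, and C1 bears the former H8 and two hydroxyl groups. Two bonds form, C1-H8 and O5-H6, and two break, C8-H8 and O6-H6. C8-O6 rises to a double bond, and C1-O5 drops to a single bond.

The forecaster reasoned that a neutral hydride shift between neighbouring carbons would suffer from poor orbital overlap. It expected the carbon bearing the two methyl groups to be a spectator that would open no lower path. The forecaster judged that the barrier would be typical of an uncatalysed neutral double hydrogen shift. The forecaster argued that trading the carboxyl group for a carbon with two hydroxyl groups would make the step endothermic, so it expected a late transition state. The forecaster pictured O5-H6 at a slightly elongated hydroxyl distance at that point, and it expected O6-H6 to be stretched well past the midpoint.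

The height of the climb comes first, and it needs a convention: barriers are counted from the minimum at the reactant end of the path; unless something else is named they are given in electronic energy, in the gas phase, at ωB97M-V/def2-TZVP//B3LYP-D3(BJ)/def2-SVP. Keeping the structures of the saddle point and of the minima on both sides as B3LYP-D3(BJ)/def2-SVP gave them, the barrier in electronic energy above the minimum at the reactant end of the path in the gas phase is 56.4 kcal/mol at B3LYP-D3(BJ)/def2-SVP, 58.7 kcal/mol at M06-2X/def2-TZVP and 57.7 kcal/mol at ωB97M-V/def2-TZVP. The blind forecast of 58.0 kcal/mol for the barrier in electronic energy above the minimum at the reactant end of the path at ωB97M-V/def2-TZVP//B3LYP-D3(BJ)/def2-SVP in the gas phase was 0.3 kcal/mol too high, which counts as a hit. For the step as a whole, the calculation assigns a reaction energy of 17.1 kcal/mol in electronic energy between the minima at the two ends of the path at ωB97M-V/def2-TZVP//B3LYP-D3(BJ)/def2-SVP in the gas phase.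

The saddle point itself has a single imaginary frequency of 1016i cm-1, and the reacting atoms form a ring of six atoms there. The path has a single stage. Turning to the motion in that mode, C8-H8 makes up 55% of the stretching of the four forming and breaking bonds in the imaginary mode, and C1-H8 makes up 35% of the stretching of the four forming and breaking bonds in the imaginary mode. For the hydrogen moving between the oxygens, O6-H6 makes up 8% of the stretching of the four forming and breaking bonds in the imaginary mode, and O5-H6 makes up 1% of the stretching of the four forming and breaking bonds in the imaginary mode.

The geometry of the ring can now be taken bond by bond. The new hydroxyl bond appears in the product with O5-H6 measuring 0.97 Å at the product end of the path, and the optimised saddle structure has O5-H6 measuring 1.02 Å at the transition state. The forecast of 1.12 Å for O5-H6 was 0.10 Å too long, which counts as a hit. The bond that H6 leaves begins with O6-H6 measuring 0.97 Å at the reactant end of the path, and the same structure has O6-H6 measuring 1.73 Å at the transition state. The forecast of 1.32 Å for O6-H6 was 0.41 Å too short. For the carbon-bound hydrogen, the calculation has C8-H8 measuring 1.10 Å at the reactant end of the path and C8-H8 measuring 1.38 Å at the transition state. On the receiving carbon, the computed structures have C1-H8 measuring 1.53 Å and C1-H8 measuring 1.11 Å at the product end of the path.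

The remaining question is the progress of each bond, and the charges are IAO charges and the bond orders are of Wiberg's kind, in the IAO basis, at B3LYP-D3(BJ)/def2-SVP. The two carbons that exchange H8 come first, with 0.03 e on C8 at the reactant end of the path and 0.19 e on C8 at the transition state. The carboxyl carbon has 0.51 e on C1 at the reactant end of the path and 0.43 e on C1 at the transition state. Among the bonds to the two hydrogens, the bond order of C8-H8 at the transition state, 0.44, is larger than that of O6-H6, 0.15, and the bond order of O5-H6 at the transition state, 0.69, is larger than that of C1-H8, 0.34. The two carbon-oxygen bonds show a bond order of 1.38 for C8-O6 at the transition state and a bond order of 1.20 for C1-O5. Expressed as progress, O6-H6 has made 86% of its change in bond order, and O5-H6 has made 84% of its change in bond order. On the carbon side, C8-H8 has made 52% of its change in bond order, and C1-H8 has made 38% of its change in bond order. Over the whole set, the four forming and breaking bonds have made 65% of their change in bond order on average, and the calculation gives a synchronicity of 0.79 at the transition state. The blind forecast that the transition state would be late holds: the transition state is late.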